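`C[C@H](C(F)F)[c:1]1[n:8][s:9][c:2](=O)[o:5]1`

C1, a ring carbon of `C[C@H](C(F)F)[c:1]1[n:8][s:9][c:2](=O)[o:5]1`, carries one substituent: a carbon that bears a hydrogen, a methyl group and a difluoromethyl group. C2, the other ring carbon, carries a carbonyl oxygen outside the ring. The reaction as drawn is `C[C@H](C(F)F)[c:1]1[n:8][s:9][c:2](=O)[o:5]1>>C[C@H](C(F)F)[C:1]#[N+:8][S-:9].O=[C:2]=[O:5]`. As drawn, from left to right, this step is a loss of carbon dioxide from a 1,3,4-oxathiazol-2-one to a nitrile sulfide. The left side is one molecule, built on a five-membered ring of C1, N8, S9, C2 and O5. In this ring, N8 links C1 to S9 and O5 links C1 to C2. The right side is two molecules. One is `C[C@@H]([C:1]#[N+:8][S-:9])C(F)F`, an open chain in which C1 has a triple bond to N8 and S9 is bonded to N8 alone. It is drawn with a formal positive charge on N8 and a formal negative charge on S9. The other is `O=[C:2]=[O:5]`, made up of C2, O5 and the carbonyl oxygen. Two bonds break: C1-O5 and S9-C2. No bond joins two atoms that were unbonded on the left side. C2-O5 rises to a double bond, and C1-N8 is drawn as a triple bond on the right side.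

Both levels are run on one set of geometries, from B3LYP-D3(BJ)/def2-SVP; reaction energies are differences between the separate, relaxed molecules of the two sides; electronic energies in the gas phase are used throughout. At B3LYP-D3(BJ)/def2-SVP this step's reaction energy is 16.5 kcal/mol; at ωB97M-V/def2-TZVP it is 23.2 kcal/mol: a shift of +6.7 kcal/mol. Among the 261 steps counted for this class, the median shift is +7.5 kcal/mol, with eight of ten between +6.1 kcal/mol and +9.0 kcal/mol; this step is among those counted and lies inside that span. For a further step of this class, the reaction energy at ωB97M-V/def2-TZVP is estimated as the one at B3LYP-D3(BJ)/def2-SVP plus 7.5 kcal/mol, with a margin of 1.5 kcal/mol, that span's farthest reach from its median; the margin tells how well the one level can stand in for the other in this class, not how accurate either is. This step by the rule: 16.5 kcal/mol plus 7.5 kcal/mol comes to 24.0 kcal/mol; the calculation at ωB97M-V/def2-TZVP has 23.2 kcal/mol; the difference, 0.8 kcal/mol, is inside the margin.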